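`Fc1ccc([CH2:4]/[CH:11]=[CH:2]\[CH:1]=[CH:9]/[CH:5]=[CH2:6])cc1>>Fc1ccc(/[CH:4]=[CH:11]/[CH:2]=[CH:1]\[CH:9]=[CH:5]/[CH3:6])cc1`

`C1CCC([CH2:4]/[CH:11]=[CH:2]\[CH:1]=[CH:9]/[CH:5]=[CH2:6])C1>>C1CCC(/[CH:4]=[CH:11]/[CH:2]=[CH:1]\[CH:9]=[CH:5]/[CH3:6])C1`

As drawn, from left to right, either reaction is a [1,7]-sigmatropic hydrogen shift.

The single change between the two structures is the group on C4, which is 4-fluorophenyl in the 4-fluorophenyl member and cyclopentyl in the cyclopentyl member. The 4-fluorophenyl member carries a benzene ring with fluorine para to the point of attachment, the cyclopentyl member a saturated ring of five carbon atoms. Each reactant is an open chain of seven carbons, C4, C11, C2, C1, C9, C5 and C6, with three conjugated double bonds, C11-C2, C1-C9 and C5-C6, and a methylene end at C6. C4 is the saturated carbon of the chain, and it bears H4, the varied group and C11. In both reactions H4-C6 forms and H4-C4 breaks, so H4 passes from one end of the chain to the other. C4-C11, C2-C1 and C9-C5 each rise to a double bond; C11-C2, C1-C9 and C5-C6 each drop to a single bond. The varied group thus sits on a reacting atom, C4, the carbon whose bond to H4 breaks. Each product is again a conjugated triene of seven chain carbons, with C6 now a methyl group that holds the former H4 and the varied group on the double-bonded C4.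

Both members' barriers are counted from the reactant at its lowest located minimum; both levels use one set of geometries, optimised at B3LYP-D3(BJ)/def2-SVP; the numbers compared are electronic energies in the gas phase; gaps of 1.0 kcal/mol or less are left uncalled.

The 4-fluorophenyl member's barrier stands at 20.8 kcal/mol and the cyclopentyl member's at 23.1 kcal/mol at B3LYP/def2-SVP: the two lie 2.3 kcal/mol apart, and the 4-fluorophenyl member has the lower barrier.

At B3LYP-D3(BJ)/def2-SVP the calculation gives 18.2 kcal/mol for the 4-fluorophenyl member and 20.6 kcal/mol for the cyclopentyl member; the gap is 2.4 kcal/mol, and the lower barrier is the 4-fluorophenyl member's.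

The 4-fluorophenyl member's barrier moves by -2.6 kcal/mol from B3LYP/def2-SVP to B3LYP-D3(BJ)/def2-SVP, the cyclopentyl member's by -2.5 kcal/mol; the gap, the cyclopentyl member's barrier less the 4-fluorophenyl member's, goes from +2.3 kcal/mol to +2.4 kcal/mol: a move of 0.1 kcal/mol.

For the 164 pairs counted in this class, which 66 reactions make up, barriers move by 2.3 kcal/mol in the median, gaps by 0.3 kcal/mol, each taken without its sign; in eight of ten pairs the gap moves by 0.5 kcal/mol at most; 94 of the pairs have a gap that is called at B3LYP/def2-SVP: at B3LYP-D3(BJ)/def2-SVP the order is kept in 88 of these, turned round in 1 and too close to call in 5; this pair is among those counted.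

Turning to a further pair of the class, the estimate of the gap at B3LYP-D3(BJ)/def2-SVP is the gap at B3LYP/def2-SVP, to within 0.5 kcal/mol in eight cases of ten; a single barrier is another matter: its median move, 2.3 kcal/mol, is at least twice the gap's, 0.3 kcal/mol; these numbers are on the change of level alone, not on how true either level is.

Here the gap moves by 0.1 kcal/mol, which is within the allowance of 0.5 kcal/mol; the order of the two holds, with the 4-fluorophenyl member the lower at B3LYP/def2-SVP as at B3LYP-D3(BJ)/def2-SVP.

How often such an estimate holds was counted on some computed cases of the class; for further cases it may hold less often.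

With the geometries unchanged, a better level, ωB97M-V/def2-TZVP, gives barriers of 25.2 kcal/mol for the 4-fluorophenyl member and 26.8 kcal/mol for the cyclopentyl member.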